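The bonds to be made in `Fc1cccc([N:7]=[N+:3]=[N-:5])c1.COC(=O)C[C:4]#[CH:9]>>COC(=O)C[c:4]1[n:7](-c2cccc(F)c2)[n:3][n:5][cH:9]1` are N7-C4 and N5-C9. The step drawn here, read from left to right, is a 1,3-dipolar cycloaddition of an azide to an alkyne. No bond is drawn as broken outright: N7-N3 and N3-N5, drawn double in the azide, and C4-C9, drawn triple in the alkyne, stand in the new ring of the product. Reading the drawing as a bench chemist does, N7 carries the fluorophenyl ring, N3 is the middle nitrogen and N5 is the end nitrogen. On the other partner, C4 carries the methylene and ester arm, and C9 keeps its hydrogen. So N7, N3, N5, C9 and C4 close into a five-membered ring, with the aryl-bearing nitrogen bonded to the carbon with the ester arm.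

The saddle point and the minima on both sides were optimised at B3LYP-D3(BJ)/def2-SVP, and every other level here is a single-point energy on those same structures. What I want to know is plain. How high is the barrier? How far does that number differ from level to level? And what does each level give for the whole reaction?

Unless something else is named, barriers are counted from the separated molecules and given in electronic energy, in the gas phase, at B3LYP-D3(BJ)/def2-SVP. The optimising level itself shows a 10.2 kcal/mol barrier at B3LYP-D3(BJ)/def2-SVP in the gas phase, in electronic energy, above the separated molecules. Swapping the basis set alone brings an 8.3 kcal/mol barrier at B3LYP-D3(BJ)/6-31G(d)//B3LYP-D3(BJ)/def2-SVP in the gas phase, in electronic energy, above the separated molecules. A second swap of basis set brings a 14.4 kcal/mol barrier at B3LYP-D3(BJ)/def2-TZVP//B3LYP-D3(BJ)/def2-SVP in the gas phase, in electronic energy, above the separated molecules. A change of method on the same structures gives a 14.5 kcal/mol barrier at ωB97X-D/def2-SVP//B3LYP-D3(BJ)/def2-SVP in the gas phase, in electronic energy, above the separated molecules. That method with another basis set gives a 15.8 kcal/mol barrier at ωB97X-D/6-311+G(d,p)//B3LYP-D3(BJ)/def2-SVP in the gas phase, in electronic energy, above the separated molecules. The remaining level, a different method again, gives a 16.8 kcal/mol barrier at ωB97M-V/def2-TZVP//B3LYP-D3(BJ)/def2-SVP in the gas phase, in electronic energy, above the separated molecules.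

Now the whole reaction, from the two starting molecules to the ring. The optimising level has a -73.0 kcal/mol reaction energy at B3LYP-D3(BJ)/def2-SVP in the gas phase, in electronic energy, between the separate, relaxed molecules of the two sides. The first swap of basis set brings a -75.5 kcal/mol reaction energy at B3LYP-D3(BJ)/6-31G(d)//B3LYP-D3(BJ)/def2-SVP in the gas phase, in electronic energy, between the separate, relaxed molecules of the two sides, and the second brings a -64.9 kcal/mol reaction energy at B3LYP-D3(BJ)/def2-TZVP//B3LYP-D3(BJ)/def2-SVP in the gas phase, in electronic energy, between the separate, relaxed molecules of the two sides. The change of method gives a -79.5 kcal/mol reaction energy at ωB97X-D/def2-SVP//B3LYP-D3(BJ)/def2-SVP in the gas phase, in electronic energy, between the separate, relaxed molecules of the two sides, and its other basis set gives a -74.2 kcal/mol reaction energy at ωB97X-D/6-311+G(d,p)//B3LYP-D3(BJ)/def2-SVP in the gas phase, in electronic energy, between the separate, relaxed molecules of the two sides. The remaining level gives a -72.6 kcal/mol reaction energy at ωB97M-V/def2-TZVP//B3LYP-D3(BJ)/def2-SVP in the gas phase, in electronic energy, between the separate, relaxed molecules of the two sides.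

Back to the barrier, level by level, in the same order. For the first swap of basis set, set against B3LYP-D3(BJ)/def2-SVP, B3LYP-D3(BJ)/6-31G(d)//B3LYP-D3(BJ)/def2-SVP lowers the barrier, counted from the separated molecules, by 1.9 kcal/mol; both barriers are in electronic energy in the gas phase. For the second swap, set against B3LYP-D3(BJ)/def2-SVP, B3LYP-D3(BJ)/def2-TZVP//B3LYP-D3(BJ)/def2-SVP raises the barrier, counted from the separated molecules, by 4.2 kcal/mol; both barriers are in electronic energy in the gas phase. For the change of method, set against B3LYP-D3(BJ)/def2-SVP, ωB97X-D/def2-SVP//B3LYP-D3(BJ)/def2-SVP raises the barrier, counted from the separated molecules, by 4.3 kcal/mol; both barriers are in electronic energy in the gas phase. With that method's other basis set, set against B3LYP-D3(BJ)/def2-SVP, ωB97X-D/6-311+G(d,p)//B3LYP-D3(BJ)/def2-SVP raises the barrier, counted from the separated molecules, by 5.6 kcal/mol; both barriers are in electronic energy in the gas phase. For the remaining level, set against B3LYP-D3(BJ)/def2-SVP, ωB97M-V/def2-TZVP//B3LYP-D3(BJ)/def2-SVP raises the barrier, counted from the separated molecules, by 6.6 kcal/mol; both barriers are in electronic energy in the gas phase.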